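`[CH:7]#[N+:8][NH-:5].CC/[CH:3]=[CH:4]/C`

Five atoms carry every change in this step: at the saddle point C7, N8, N5, C3 and C4 form a ring of five reacting atoms. The three-atom partner `[CH:7]#[N+:8][NH-:5]` brings C7, N8 and N5; the alkene `CC/[CH:3]=[CH:4]/C` brings C3 and C4. Two bonds form, C7-C4 and N5-C3, and the product is `CC[C@H:3]1[NH:5][N:8]=[CH:7][C@@H:4]1C`. In the drawn structures C4-C3 drops to a single bond, and C7-N8 goes from triple to double.

What has to be known before any height is quoted? The convention, and here the level is B3LYP-D3(BJ)/def2-SVP in the gas phase and the energies are given in electronic energy, unless something else is named; a barrier is counted from the separated molecules. All structures, the saddle point and the minima on both sides, were optimised at that level; every other level named below is a single point on them.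

How high is the climb at the geometry's own level, and what does ring closure give back? The optimisation level yields a barrier of 6.3 kcal/mol in electronic energy above the separated molecules at B3LYP-D3(BJ)/def2-SVP in the gas phase. On the product side stands a reaction energy of -62.9 kcal/mol in electronic energy between the separate, relaxed molecules of the two sides at B3LYP-D3(BJ)/def2-SVP in the gas phase.

What does another basis set with the same functional do to the height? Here in electronic energy in the gas phase, the change from B3LYP-D3(BJ)/def2-SVP to B3LYP-D3(BJ)/6-31G(d)//B3LYP-D3(BJ)/def2-SVP lowers the barrier, counted from the separated molecules, by 1.1 kcal/mol. The reaction energy asked of this level comes out as a reaction energy of -64.5 kcal/mol in electronic energy between the separate, relaxed molecules of the two sides at B3LYP-D3(BJ)/6-31G(d)//B3LYP-D3(BJ)/def2-SVP in the gas phase.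

Which answer comes from the next name in the list? As computed, in electronic energy in the gas phase, the change from B3LYP-D3(BJ)/def2-SVP to M06-2X/6-31G(d)//B3LYP-D3(BJ)/def2-SVP raises the barrier, counted from the separated molecules, by 1.5 kcal/mol. Alongside it stands a reaction energy of -72.3 kcal/mol in electronic energy between the separate, relaxed molecules of the two sides at M06-2X/6-31G(d)//B3LYP-D3(BJ)/def2-SVP in the gas phase.

And the third functional, back in the basis of the geometry? There in electronic energy in the gas phase, the change from B3LYP-D3(BJ)/def2-SVP to PBE0-D3(BJ)/def2-SVP//B3LYP-D3(BJ)/def2-SVP moves the barrier, counted from the separated molecules, by 0.4 kcal/mol, which counts as about the same. Its companion is a reaction energy of -71.9 kcal/mol in electronic energy between the separate, relaxed molecules of the two sides at PBE0-D3(BJ)/def2-SVP//B3LYP-D3(BJ)/def2-SVP in the gas phase.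

Two levels remain, sharing a functional and differing in basis set. With the basis of the geometry, in electronic energy in the gas phase, the change from B3LYP-D3(BJ)/def2-SVP to ωB97X-D/def2-SVP//B3LYP-D3(BJ)/def2-SVP raises the barrier, counted from the separated molecules, by 2.8 kcal/mol. With the other basis, in electronic energy in the gas phase, the change from B3LYP-D3(BJ)/def2-SVP to ωB97X-D/6-311+G(d,p)//B3LYP-D3(BJ)/def2-SVP raises the barrier, counted from the separated molecules, by 3.0 kcal/mol.

A sceptic wants all the heights side by side: keeping the structures of the saddle point and of the minima on both sides as B3LYP-D3(BJ)/def2-SVP gave them, the barrier in electronic energy above the separated molecules in the gas phase is 6.3 kcal/mol at B3LYP-D3(BJ)/def2-SVP, 5.3 kcal/mol at B3LYP-D3(BJ)/6-31G(d), 7.8 kcal/mol at M06-2X/6-31G(d), 6.0 kcal/mol at PBE0-D3(BJ)/def2-SVP, 9.3 kcal/mol at ωB97X-D/6-311+G(d,p) and 9.2 kcal/mol at ωB97X-D/def2-SVP. Outside that comparison, ωB97M-V/def2-TZVP, which benchmarks usually find more accurate, gives this step a reaction energy of -68.2 kcal/mol on the same geometries. ωB97M-V/def2-TZVP also gives this step a barrier of 9.7 kcal/mol, though there it is not clearly the better level.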